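In the step `C=[N:8][N:1](N)[O:9][CH2:7]C>>C=[N:8][N+:1](N)([O-:9])[CH2:7]C`, which bonds change between the labelled atoms, how far is the barrier of a step of this kind corrected, and what margin does that leave for a further one?

The groups at the reacting atoms can be read off the reactant `C=[N:8][N:1](N)[O:9][CH2:7]C`: C7 is the methylene carbon of an ethyl group, O9 joins that ethyl group to N1, and N1 bears an amino group besides O9 and N8. N8 carries a double bond to a methylene end. The product is `C=[N:8][N+:1](N)([O-:9])[CH2:7]C`.

Sorted by what happens to the bonds, this step stands with steps that start from one molecule, from two public data sets, recomputed at one level, in which likewise a carbon-nitrogen bond forms and a carbon-oxygen bond breaks.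

In the steps of one class the same bonds change and the same ones share an atom; the members have at most 10 non-hydrogen atoms.

In the reactant N1 has three single bonds and no formal charge, and O9 has two single bonds. C7 stands on O9 and O9 stands on N1, so the new bond joins C7 to the neighbour of the atom it leaves. C7-O9 breaks and C7-N1 forms. At the saddle point C7, O9 and N1 form a three-membered ring, and N8 lies outside it. In the product N1 bears the ethyl group as a fourth substituent and a formal positive charge, and O9 is a terminal oxygen with a formal negative charge.

The two barriers are taken from the minimum at the reactant end of the path; one level serves throughout, B3LYP-D3(BJ)/def2-SVP, for geometries and harmonic frequencies too; free energies are for an ideal gas at 1 atm, 298.15 K; in this class one molecule passes through the saddle point.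

Zero-point energy, thermal enthalpy and entropy all change on the way up; the first two changes, and minus the temperature times the third, make the electronic barrier a free energy of activation.

This step's barrier is 72.8 kcal/mol in electronic energy and 70.6 kcal/mol in free energy: a correction of -2.2 kcal/mol.

Taken alone the entropy term amounts to -0.2 kcal/mol; with one molecule, translation is kept and rotation nearly so, and what changes is vibration.

-1.6 kcal/mol is the median correction over 111 of the class's steps, and -2.4 kcal/mol to -0.5 kcal/mol holds four in five of them; the step told here lies inside that range.

Taking 1.6 kcal/mol off the electronic barrier of each of these steps gave the one in free energy to within 1.1 kcal/mol in at least four cases in five: the margin to keep.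

Here: 72.8 kcal/mol less 1.6 kcal/mol leaves 71.2 kcal/mol, against 70.6 kcal/mol computed: 0.6 kcal/mol apart, inside the margin.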